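What could the forecaster see, and what not? It saw the two drawn molecules, the list of bonds that change, and the method to be used; it saw no energy, no length and no bond order. The reaction as drawn is `C[CH:1](O)O.N[CH:3]=[O:6]>>C[C:1](O)(O)[C@@H:3](N)[OH:6]`. For names, partner A is `C[CH:1](O)O`, which bears C1 and H1, and partner B is `N[CH:3]=[O:6]`, which bears C3 and O6. Reading the structures alone: C1 carries a methyl group, two hydroxyl groups and H1, while C3 carries an amino group and is doubly bonded to O6. In the product C1-C3 is a new bond, H1-O6 is a new bond, and C1-H1 is lost. C3 and O6 are bonded to each other, so the reacting atoms C1, H1, O6 and C3 close a ring of four atoms.

From that ring the forecaster reasoned toward a barrier. It reasoned that the hydrogen would have to bridge two atoms already close to each other, and that the orbitals could overlap only poorly. The forecaster thought that the carbonyl pi bond would have to be largely given up before the new sigma bonds were strong. The two hydroxyl groups were expected to help somewhat by supporting positive charge on C1, whereas the amino group was expected to make C3 a poor electrophile. The forecaster concluded that the awkward four-centre geometry would outweigh the substituents. For the geometry, it pictured the hydrogen roughly midway between C1 and O6, with the old bond stretched and the new one expected to be still long. The forecaster judged that the bonds made and broken would be of comparable strength, and that the transition state should therefore be central.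

What has to be known before anything else? Where the hydrogen sits at the saddle point. The optimised structure has C1-H1 at 1.11 Å at the reactant end of the path, and then C1-H1 at 1.55 Å at the transition state. On this stretch, the forecast of 1.38 Å for C1-H1 is 0.17 Å shorter than the calculated value. What about the other side of the hydrogen? There the calculation finds H1-O6 at 1.20 Å. The forecast of 1.30 Å for H1-O6 is 0.10 Å longer than the calculated value and counts as a hit. The carbon-carbon contact completes the ring, with C1-C3 at 2.21 Å.

Lengths say nothing yet about how far each bond has changed, and for that a convention is needed: the charges are IAO charges and the bond orders are of Wiberg's kind, in the IAO basis, at B3LYP-D3(BJ)/def2-SVP. By this measure C1-H1 has covered 72% of the way to its product bond order at the transition state, and H1-O6 has covered 46% of the way to its product bond order. For the third bond, C1-C3 has covered 32% of the way to its product bond order. How do these combine? In the calculation, on average the three forming and breaking bonds stand at 50% of their change in bond order. As to the place of the saddle point, the blind forecast that the transition state would be central holds: the transition state is central.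

How high is the climb? A convention comes before the answer: energies are given in electronic energy at M06-2X/def2-TZVP//B3LYP-D3(BJ)/def2-SVP in the gas phase, unless something else is named, and a barrier is counted from the separated molecules. What does it cost to shape each molecule for the ring? The computed split shows that the electronic distortion energy of partner B at B3LYP-D3(BJ)/def2-SVP in the gas phase, 13.5 kcal/mol, is smaller than that of partner A, 43.4 kcal/mol. The geometry level itself yields a 75.3 kcal/mol barrier in electronic energy above the separated molecules at B3LYP-D3(BJ)/def2-SVP in the gas phase. The refined energy comes out as a 77.2 kcal/mol barrier in electronic energy above the separated molecules at M06-2X/def2-TZVP//B3LYP-D3(BJ)/def2-SVP in the gas phase. Set against that height, the blind forecast of 55.0 kcal/mol for the barrier in electronic energy above the separated molecules at M06-2X/def2-TZVP//B3LYP-D3(BJ)/def2-SVP in the gas phase lies 22.2 kcal/mol under the calculated value.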